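`C#C/[C:4](C)=[CH:5]/[CH:6]=[C:1]=N`

One bond has to be made and none is broken outright: C4-C1 forms, and the chain between these two atoms rearranges its multiple bonds around it. In the open reactant `C#C/[C:4](C)=[CH:5]/[CH:6]=[C:1]=N`, C4 bears a methyl and an ethynyl group and is doubly bonded to C5. C5 is singly bonded to C6, and C6 is doubly bonded to C1, the central carbon of the cumulated carbon-carbon-nitrogen unit. In the product `[H]/N=[C:1]1/[CH:6]=[CH:5][C:4]1(C)C#C` the pattern is shifted. C4-C5 drops to a single bond. C5-C6 rises to a double bond. C6-C1 drops to a single bond. The nitrogen remains doubly bonded to C1 and ends up outside the carbocycle, while C4 becomes a quaternary centre. At the saddle point the reacting atoms form a ring of four atoms.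

The saddle point and the minima on both sides of it were optimised at B3LYP-D3(BJ)/def2-SVP in the gas phase; the other levels considered are single points on those structures. As for the convention of the energies, unless something else is named, an energy here is an electronic energy at B3LYP-D3(BJ)/def2-SVP in the gas phase, and a barrier is counted from the minimum at the reactant end of the path.

What remains open is a matter of numbers. How high is the climb to this closure, and how does the value respond when the level is exchanged while the structures are kept? What part does the dispersion term play?

The dispersion term is taken up at the outset: at B3LYP-D3(BJ)/def2-SVP, in electronic energy, the D3(BJ) dispersion term moves the barrier, counted from the minimum at the reactant end of the path, by 0.8 kcal/mol, which counts as about the same. Turning to the next level in the series, set against B3LYP-D3(BJ)/def2-SVP, M06-2X/def2-TZVP//B3LYP-D3(BJ)/def2-SVP raises the barrier, counted from the minimum at the reactant end of the path, by 2.0 kcal/mol, both in electronic energy in the gas phase. For the remaining level, set against B3LYP-D3(BJ)/def2-SVP, ωB97M-V/def2-TZVP//B3LYP-D3(BJ)/def2-SVP moves the barrier, counted from the minimum at the reactant end of the path, by 0.2 kcal/mol, which counts as about the same, both in electronic energy in the gas phase.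

With the shifts in hand, the absolute values can be set side by side for this one closure: the barrier in electronic energy above the minimum at the reactant end of the path in the gas phase, always with the saddle point and the minima on both sides as optimised at B3LYP-D3(BJ)/def2-SVP, comes to 34.8 kcal/mol at B3LYP-D3(BJ)/def2-SVP, 35.6 kcal/mol at B3LYP/def2-SVP, 36.8 kcal/mol at M06-2X/def2-TZVP and 35.0 kcal/mol at ωB97M-V/def2-TZVP.

The other end of the path poses a separate question: where does the closed imine lie relative to the open chain? At the geometry's own level the calculation finds a reaction energy of 8.0 kcal/mol in electronic energy between the minima at the two ends of the path at B3LYP-D3(BJ)/def2-SVP in the gas phase. Leaving out the dispersion term yields a reaction energy of 8.6 kcal/mol in electronic energy between the minima at the two ends of the path at B3LYP/def2-SVP//B3LYP-D3(BJ)/def2-SVP in the gas phase. The third level in the series returns a reaction energy of 5.7 kcal/mol in electronic energy between the minima at the two ends of the path at M06-2X/def2-TZVP//B3LYP-D3(BJ)/def2-SVP in the gas phase. The series closes with a reaction energy of 2.1 kcal/mol in electronic energy between the minima at the two ends of the path at ωB97M-V/def2-TZVP//B3LYP-D3(BJ)/def2-SVP in the gas phase.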